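Start with what the drawing of `C[C@H:1]1[CH:9]=[C:7](C2CC2)[CH2:8][C:4](=O)[O:2]1` can vouch for. It is a ring of six atoms: C1, C9, C7, C8, C4 and O2. C1 carries a methyl group and a hydrogen and is bonded to the ring oxygen O2. C4 is the carbonyl carbon of the ester group, with O2 on one side and the methylene C8 on the other. C7 carries a cyclopropyl group, and a double bond joins it to C9, which links back to C1.

Which bonds must change? C1-O2 and C8-C4 are the two bonds that break. Carbon dioxide, `O=[C:4]=[O:2]`, leaves with C4 and O2, and O2-C4 rises to a double bond. C8-C7 and C9-C1 each rise to a double bond, while C7-C9 drops to a single bond. That list is the same on both paths. What, then, separates them? The geometry of the new C9-C1 double bond does: one path ends in the E-alkene `C=C(/C=C/C)C1CC1`, the other in the Z-alkene `C=C(/C=C\C)C1CC1`. The Z-alkene path is drawn from `C[C@@H:1]1[CH:9]=[C:7](C2CC2)[CH2:8][C:4](=O)[O:2]1`, with the opposite configuration at C1. The two drawings of the reactant are mirror images, and either enantiomer can take either path.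

What might one anticipate from the structures alone? The forecaster pictured a folded, boat-like ring on the way to the transition state. The methyl group on C1 would have two places to go in that ring. An outward methyl group should cost nothing extra and should lead to the E-alkene. An inward methyl group would be pressed against C8 and would lead to the Z-alkene. The forecaster expected that the E-alkene path would have the lower barrier, and that the gap would be what forcing a methyl group into the inner position of a forming diene should cost.

The level is ωB97M-V/def2-TZVP//B3LYP-D3(BJ)/def2-SVP in the gas phase and the energies are given in electronic energy, unless something else is named; a barrier is counted from the reactant at its lowest located minimum. The blind forecast that the E-alkene path would have the lower barrier holds: the barrier in electronic energy above the reactant at its lowest located minimum at ωB97M-V/def2-TZVP//B3LYP-D3(BJ)/def2-SVP in the gas phase on the Z-alkene path, 44.6 kcal/mol, is higher than that on the E-alkene path, 36.1 kcal/mol. As to the size of the separation, the blind forecast of 3.5 kcal/mol for the gap by which the E-alkene path would lie below the other, both barriers taken in electronic energy above the reactant at its lowest located minimum at ωB97M-V/def2-TZVP//B3LYP-D3(BJ)/def2-SVP in the gas phase, came out 5.0 kcal/mol too small.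

What does the comparison come to, stated on its own? The barrier in electronic energy above the reactant at its lowest located minimum at ωB97M-V/def2-TZVP//B3LYP-D3(BJ)/def2-SVP in the gas phase of the E-alkene path lies 8.5 kcal/mol below that of the Z-alkene path, and the E-alkene path is favoured over the Z-alkene path, of the paths computed.

The next thing to know is what the two transition states look like in their bonds. Two terms need fixing for that: by bond order is meant the Wiberg bond order in the IAO basis, by charge the IAO charge, at B3LYP-D3(BJ)/def2-SVP. Where on the path does each saddle point stand? The transition state is central in both paths. Which of the two breaking bonds has moved further? C1-O2 is further along than C8-C4 at the E-alkene transition state, and at the Z-alkene transition state, C8-C4 is less advanced than C1-O2. A sceptic still wants the shares of bond change and the charges on the reacting atoms set side by side. The two paths are about the same in the share of its change in bond order that C8-C4 has made, the share of its change in bond order that C1-O2 has made, the charge on C8, the charge on C1, the charge on O2 and the charge on C4, all at the transition state.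

What of the products, once they have moved apart? The reaction energy in electronic energy between the separate, relaxed molecules of the two sides at ωB97M-V/def2-TZVP//B3LYP-D3(BJ)/def2-SVP in the gas phase on the E-alkene path, 4.3 kcal/mol, is lower than that on the Z-alkene path, 8.0 kcal/mol.

Finally, how far does the separation of the paths hang on the method behind the energies? The barrier in electronic energy above the reactant at its lowest located minimum at B3LYP-D3(BJ)/def2-SVP in the gas phase on the E-alkene path, 30.5 kcal/mol, is lower than that on the Z-alkene path, 38.5 kcal/mol.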